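Student: What do these two molecules become, and which bonds are new in the product?

Tutor: Let us start with the groups in the drawing, `c1ccc([C:6]#[N+:4][CH2-:1])cc1.FC(F)(F)[C:7]#[CH:5]>>FC(F)(F)[C:7]1=[CH:5][C:6](c2ccccc2)=[N:4][CH2:1]1`. A phenyl ring sits on C6, a trifluoromethyl group sits on C7, C5 carries one hydrogen, and C1 is a methylene end with two hydrogens. The step drawn here, read from left to right, is a 1,3-dipolar cycloaddition of a nitrile ylide to an alkyne.

Now take each molecule in turn. The ylide, `[CH2-:1][N+:4]#[C:6]c1ccccc1`, holds a chain of three atoms, C6, N4 and C1: C6 is triply bonded to N4, N4 has a formal plus charge, and C1 has a formal minus charge. The alkyne, `[CH:5]#[C:7]C(F)(F)F`, is a terminal one: its triple bond joins C5, the end carbon, to C7. The product, `FC(F)(F)[C:7]1=[CH:5][C:6](c2ccccc2)=[N:4][CH2:1]1`, is a neutral molecule with a ring of five atoms, one of them nitrogen: C1, N4, C6, C5 and C7.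

Two bonds are new. C6-C5 forms between the carbon with the phenyl ring and the carbon with the hydrogen. C1-C7 forms between the methylene carbon and the carbon with the trifluoromethyl group. No pair of bonded atoms comes apart entirely. The triple bond C5-C7 of the alkyne is a double bond in the product, and the carbon-nitrogen triple bond of the ylide is a double bond there too. Both formal charges are gone on the product side. C5 lies between C6 and C7, with the phenyl ring and the trifluoromethyl group on the carbons to either side of it.

Both levels are run on one set of geometries, from B3LYP-D3(BJ)/def2-SVP; the energies are electronic, in the gas phase; each reaction energy is taken between the separate, relaxed molecules of the two sides. At B3LYP-D3(BJ)/def2-SVP this step's reaction energy is -101.0 kcal/mol; at B3LYP-D3(BJ)/def2-TZVP it is -94.9 kcal/mol: the reaction energy shifts by +6.1 kcal/mol. For this class (296 counted steps), the shift has a median of +5.6 kcal/mol, eight of ten from +5.1 kcal/mol to +6.4 kcal/mol; this step is among those counted and lies inside that span. On a further step of the class, add 5.6 kcal/mol to the value at B3LYP-D3(BJ)/def2-SVP, and the result estimates its reaction energy at B3LYP-D3(BJ)/def2-TZVP, usually to within 0.8 kcal/mol, as far as that span reaches from the median; such a margin covers the move from one level to the other and says nothing of the error left at the second. On this step: -101.0 kcal/mol plus 5.6 kcal/mol gives -95.4 kcal/mol; at B3LYP-D3(BJ)/def2-TZVP the calculation gives -94.9 kcal/mol, a gap of 0.5 kcal/mol, inside the margin.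

How often such an estimate holds was counted on some computed cases of the class; for further cases it may hold less often.

With the geometries unchanged, a better level, ωB97M-V/def2-TZVP, gives this step a reaction energy of -103.6 kcal/mol.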